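The question: which bonds change between which atoms in this step, and what does the calculation give for its barrier? In the nitrone `C/[N+:8]([O-:4])=[CH:5]/c1ccc(F)cc1`, C5 carries one hydrogen and a phenyl ring with fluorine in the para position, and it is double-bonded to N8. N8 bears the methyl group and O4; it carries the formal positive charge, and O4 carries the formal negative charge. In the alkyne `FC(F)(F)[C:6]#[CH:3]`, C3 carries one hydrogen and C6 carries the trifluoromethyl group, and a triple bond joins these two carbons. The step as drawn is `C/[N+:8]([O-:4])=[CH:5]/c1ccc(F)cc1.FC(F)(F)[C:6]#[CH:3]>>C[N:8]1[O:4][C:6](C(F)(F)F)=[CH:3][C@H:5]1c1ccc(F)cc1`. As drawn, from left to right, this step is a 1,3-dipolar cycloaddition of a nitrone to an alkyne. Two bonds form. C5-C3 joins the ring-bearing carbon of the nitrone to the hydrogen-bearing end of the alkyne, and O4-C6 joins the nitrone oxygen to the carbon that holds the trifluoromethyl group. C5-N8 drops to a single bond, and C3-C6, triple in the alkyne, is drawn double in the product. The product `C[N:8]1[O:4][C:6](C(F)(F)F)=[CH:3][C@H:5]1c1ccc(F)cc1` holds a five-membered ring of N8, O4, C6, C3 and C5, with no formal charge on any atom. C5 is a stereocentre there, drawn with one configuration. All barriers rest on electronic energies from B3LYP-D3(BJ)/def2-SVP; nothing was optimised in a solvent model: the gas-phase geometries are kept, and the energy in such a model is computed on them as they are; each barrier stands above the separated molecules. This step's barrier stands at 6.9 kcal/mol in the gas phase and at 8.1 kcal/mol in a conductor-like polarizable continuum model of toluene: a change of +1.2 kcal/mol. Looking at all 474 counted steps of this class, the same change of medium shifts the barrier by +2.1 kcal/mol in the median, and by +1.3 kcal/mol to +2.7 kcal/mol in eight of ten; this step, itself counted, lies below that span. As for a further step of this class, add 2.1 kcal/mol to the value in the gas phase, and the result estimates that step's barrier in the conductor-like model of toluene, the margin being 0.8 kcal/mol, the span's greatest distance from the median; the margin takes up the spread of the shift: how near a continuum model comes to a real solvent is another matter. Carried out on this step, the rule gives 6.9 kcal/mol plus 2.1 kcal/mol, that is 9.0 kcal/mol, while the conductor-like model of toluene gives 8.1 kcal/mol, a distance of 0.9 kcal/mol, outside the margin; had nothing been added, 1.2 kcal/mol would lie between the two.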